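The forecaster could see the drawn structures, the list of bonds that change, and nothing of the calculation itself: no geometry of the saddle point and no energy. What the drawings show is this. The reactant is `[H]/N=[C:6](/C)[C:5](C)(C)[C:9](C)(O)[OH:2]`. Its imine carbon C6 bears a methyl group and is bonded to C5, a carbon with two methyl groups. C5 in turn is bonded to C9, which bears a methyl group and two hydroxyl groups, one of them with the oxygen O2. The products are `C[C:9](O)=[C:5](C)C` and `[H]/N=[C:6](/C)[OH:2]`. Between the two drawings, C6-O2 forms, C5-C6 breaks, C9-O2 breaks, and C9-C5 rises to a double bond. The hydroxyl group on O2 is bonded to C9 in the reactant and to C6 in the product, and one molecule has become two.

The forecaster reasoned that the four atoms C6, C5, C9 and O2 would have to close a small ring at the transition state. It expected poor orbital overlap in such a ring and therefore a costly climb. The forecaster thought that three things should ease that climb somewhat. The hydroxyl group that stays on C9 could support positive character there as the bond to O2 gives way. The imine carbon was thought to be ready to take up a lone pair of O2. The forecaster argued that the two methyl groups on C5 would help by ending up on a tetrasubstituted alkene. As to geometry, the forecaster pictured C9-O2 as heavily stretched, with hydroxide-like character on O2. It expected C5-C6 to be stretched too, though by a smaller amount, because it thought that the attack of O2 on C6 and the carbon-carbon cleavage should be coupled. The forecaster judged both products to be the poorer tautomers and counted two sigma bonds exchanged for one sigma and one pi bond. From that it concluded that the transition state should show much bond breaking and would be late.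

Bond orders (Wiberg, IAO basis) and IAO charges are ours, at B3LYP-D3(BJ)/def2-SVP on the geometries of the RGD1 data set. The saddle point and the energies are that set's own: electronic energies at B3LYP-D3/TZVP in the gas phase, each side as the set optimised it, each molecule on its own. The set assigned the saddle point to this reaction with a trained classifier, and it reports no path followed from it at a DFT level.

The four reacting atoms do form a ring of four at the saddle point. I take the carbon-oxygen bond that breaks to begin with, and the optimised structure has C9-O2 at 2.09 Å at the transition state. On that distance, the forecast of 2.05 Å for C9-O2 came out 0.04 Å too short, which counts as a hit. The carbon-carbon bond that breaks comes next, and here the geometry shows C5-C6 at 1.73 Å. The forecast of 1.90 Å for C5-C6 came out 0.17 Å too long. The new bond to the imine carbon completes the picture, with C6-O2 at 1.72 Å.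

Lengths of different kinds of bond are awkward to set side by side, and bond orders help here. In those terms, the bond order of C5-C6 at the transition state, 0.68, is larger than that of C9-O2, 0.27. The forming bond stands between them, with a C6-O2 bond order of 0.53 at the transition state, and the future double bond of the enol has a C9-C5 bond order of 1.12. Expressed as shares of each bond's own change, C9-O2 has made 71% of its change in bond order, and C5-C6 has made 29% of its change in bond order. For the forming bond, C6-O2 has made 50% of its change in bond order. Over the whole set, on average the three forming and breaking bonds stand at 50% of their change in bond order. How evenly the bonds share the work is expressed by a synchronicity of 0.79 at the transition state. On where the saddle point stands between the two sides, the blind forecast that the transition state would be late does not hold: the transition state is central.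

Now the energies. Splitting the reactant into the enol and the imidic acid comes with a reaction energy of 15.0 kcal/mol. Putting the two products back onto each other through the same ring of four faces a 56.6 kcal/mol reverse barrier above the separate products. In the forward direction the calculation finds a barrier above the reactant that comes to 71.6 kcal/mol. Against that figure, the blind forecast of 62.0 kcal/mol for the barrier came out 9.6 kcal/mol too low.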